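Which bonds change in `C[Si](C)(C)O[C:5]1=[CH:1][CH2:3]C[CH2:7]1>>C[Si](C)(C)O[C:5]1=[CH:7]C[CH:3]=[CH:1]1.[H][H]`, and how high is the barrier of this step?

As drawn, from left to right, this step is a loss of dihydrogen from a five-membered ring (a 1,4-elimination across the ring).

H3-H7 has to be made, and H3-C3 and C7-H7 have to be broken: one bond forms and two break. In the reactant, H3 and H7 sit on different carbon atoms, and the new bond joins these two hydrogens into the second product, `[H][H]`.

The reactant is a five-membered carbon ring with one ring double bond, drawn between C5 and C1. Going round the ring, the atoms are C5, C1, C3, a methylene carbon without a label, C7, and back to C5. C5 bears a trimethylsilyloxy group: its oxygen is bonded to C5, and its silicon bears three methyl groups. C1 bears one hydrogen. C3 is a methylene carbon with H3 and a second hydrogen, and C7 is a methylene carbon with H7 and a second hydrogen. C3 is bonded to C1, and C7 is bonded to C5, which places one hydrogen-bearing carbon at each end of the double bond. The unlabelled methylene carbon is bonded to both C3 and C7, and none of its bonds changes. The trimethylsilyloxy group also keeps all its bonds.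

With H3 and H7 gone, C1-C5 drops to a single bond, while C3-C1 and C5-C7 each rise to a double bond. The ring product is a cyclopentadiene: the two new double bonds are joined through C1-C5, and C1, C3 and C7 each bear one hydrogen.

Both barriers count from the reactant at its lowest located minimum, at B3LYP-D3(BJ)/def2-SVP in the gas phase, with geometries and harmonic frequencies of that level; in this class one molecule passes through the saddle point.

Vibrations keep half a quantum each even at absolute zero: the zero-point energy; its change on the way to the saddle point goes into the barrier.

In electronic energy 62.1 kcal/mol, with zero-point energy 56.9 kcal/mol: this reaction's correction comes to -5.2 kcal/mol.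

Four in five of 159 counted reactions of the class show a correction from -5.1 kcal/mol to -4.5 kcal/mol, median -4.6 kcal/mol.

What to try on a further reaction of the class: take off 4.6 kcal/mol, allow a margin of 0.5 kcal/mol; at least four cases in five stayed inside that.

What the median correction gives here, 57.5 kcal/mol, misses the computed 56.9 kcal/mol by 0.6 kcal/mol: outside the margin.

How often such an estimate holds was counted on some computed cases of the class; for further cases it may hold less often.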